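A: The forecaster had the two drawn structures, the list of bonds that change, and the question. It had no energy, no length and no bond order from any calculation.

B: Then start where it started. What do the structures say?

A: The reactant is `[H]/N=[C:9](/N)[CH2:6][C:2](N)=[C:5](C)C` and the product is `[H]/N=[C:9](/N)[C:5](C)(C)[C:2](N)=[CH2:6]`. C9 is the carbon that bears the imine nitrogen and an amino group. In the reactant it hangs on the methylene carbon C6. In the product it hangs on C5, the carbon with the two methyl groups.

B: And the bookkeeping?

A: C6-C9 breaks and C9-C5 forms. C2-C5 drops to a single bond, and C6-C2 rises to a double bond. C2 keeps its amino group throughout. The reacting atoms C9, C6, C2 and C5 make a ring of four at the saddle point.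

B: How did the forecaster get from there to a barrier?

A: The forecaster reasoned that a four-centre shift of a carbon atom should carry a high intrinsic cost. It expected the substituents to soften that cost considerably. The forecaster argued that C9 could take up positive charge between its two nitrogen atoms, and that the amino group on C2 would let C6 and C5 hold negative charge.

B: And the geometry?

A: The forecaster pictured a charge-separated saddle point, so it expected both partial bonds to C9 to be long. It guessed that the forming bond to the dimethyl carbon would be the longer of the two. The forecaster judged the step close to thermoneutral, so it expected a central transition state.

B: Now the calculation. Geometry before energy, please.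

A: At the saddle point the calculation gives 1.81 Å for C9-C5 and 1.82 Å for C6-C9 at the transition state. For reference, it gives C6-C9 at 1.53 Å at the reactant end of the path, and C9-C5 at 1.54 Å at the product end of the path.

B: How are the bond orders and charges defined?

A: For the conventions, the bond orders are of Wiberg's kind, in the IAO basis and the charges are IAO charges, at B3LYP-D3(BJ)/def2-SVP. The calculation then gives a C9-C5 bond order of 0.61 at the transition state and a C6-C9 bond order of 0.61.

B: What about the carbon skeleton between the two termini?

A: There the calculation finds a C6-C2 bond order of 1.14 and a C2-C5 bond order of 1.08.

B: The forecaster leaned on charge separation. What do the charges do on C9 and C6?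

A: The calculation puts C9 with a charge of 0.27 e at the reactant end of the path and C9 with a charge of 0.29 e at the transition state. For the methylene carbon it gives C6 with a charge of -0.28 e at the reactant end of the path and C6 with a charge of -0.38 e at the transition state.

B: How far along is the bond change as a whole?

A: By the calculation, the two forming and breaking bonds have made 51% of their change in bond order on average. The saddle point has a single imaginary frequency of 950i cm-1.

B: Then the energy. Conventions first.

A: For the energies, the level is ωB97M-V/def2-TZVP//B3LYP-D3(BJ)/def2-SVP in the gas phase and the energies are given in electronic energy, unless something else is named; a barrier is counted from the minimum at the reactant end of the path. The calculation gives a barrier of 75.2 kcal/mol in electronic energy above the minimum at the reactant end of the path at ωB97M-V/def2-TZVP//B3LYP-D3(BJ)/def2-SVP in the gas phase. The two ends of the path are joined by a reaction energy of 0.7 kcal/mol in electronic energy between the minima at the two ends of the path at ωB97M-V/def2-TZVP//B3LYP-D3(BJ)/def2-SVP in the gas phase.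

B: Item by item, then. The barrier?

A: On the barrier: the blind forecast of 34.0 kcal/mol for the barrier in electronic energy above the minimum at the reactant end of the path at ωB97M-V/def2-TZVP//B3LYP-D3(BJ)/def2-SVP in the gas phase came out 41.2 kcal/mol too low.

B: The position of the saddle point?

A: On the position: the blind forecast that the transition state would be central holds: the saddle point is central.

B: The forming bond?

A: On C9-C5: the blind forecast of 2.30 Å for C9-C5 at the transition state came out 0.49 Å too long.

B: And the breaking one?

A: On C6-C9: the forecast of 2.15 Å for C6-C9 came out 0.33 Å too long.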